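In the step `CN(C)[C@@H]1[C@@H](C=O)[C@H:2]2[CH:5]=[N:4][C@:6]1(C)[N:3]=[N:1]2>>CN(C)[C@@H]1[C@@H](C=O)[CH:2]=[CH:5][N:4]=[C:6]1C.[N:1]#[N:3]`, the groups at the reacting atoms can be read off the drawing: C6 carries a methyl group and C2 a hydrogen. As drawn, from left to right, this step is a retro-Diels-Alder loss of dinitrogen from the bicyclic adduct of an azine and an alkene. The reactant `CN(C)[C@@H]1[C@@H](C=O)[C@H:2]2[CH:5]=[N:4][C@:6]1(C)[N:3]=[N:1]2` is a bicycle with C2 and C6 as its bridgeheads, and three two-atom bridges link them: N1 and N3, joined by a double bond; C5 and N4, joined by a double bond; and a saturated pair of ring carbons. Of that saturated pair, the carbon bonded to C6 carries the dimethylamino group and the carbon bonded to C2 carries the formyl group, and these two groups stand next to the reacting bridgeheads. The bonds C6-N3 and N1-C2 break, and N3-N1 rises to a triple bond in the departing dinitrogen `N#N`. The product `C[C:6]1=[N:4][CH:5]=[CH:2][C@H](C=O)[C@H]1N(C)C` is a six-membered ring with N4 as its ring nitrogen: C6-N4 rises to a double bond, C2-C5 rises to a double bond, and C5-N4 drops to a single bond. Gas phase, electronic energies, barriers from the reactant at its lowest located minimum; the geometries come from B3LYP-D3(BJ)/def2-SVP. The barrier of this step: 9.9 kcal/mol at M06-2X/def2-TZVP; 11.3 kcal/mol at ωB97M-V/def2-TZVP; the move, +1.4 kcal/mol. The 376 steps of its class computed alike show +1.3 kcal/mol in the median for that change, eight of ten between +1.2 kcal/mol and +1.5 kcal/mol: this step lies inside that span. The barrier at ωB97M-V/def2-TZVP of a next step computed alike is estimated by its barrier at M06-2X/def2-TZVP with the class's median added, give or take 0.2 kcal/mol: eight of ten or more of the counted steps lay inside. With nothing added this step's barriers at M06-2X/def2-TZVP and at ωB97M-V/def2-TZVP lie 1.4 kcal/mol apart; adding the median gives 11.2 kcal/mol and leaves 0.1 kcal/mol: within the allowance. This step is itself among the 376 steps counted.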